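On the left of `C[N-:2]/[NH+:4]=[C:7](/C)[CH:9](C)[CH3:3]>>C[N:2]([NH:4]/[C:7](C)=[CH:9]/C)[CH3:3]`, N2 carries one methyl group and a negative charge and is bonded to N4, which bears a hydrogen and a positive charge. N4 stands in a double bond to C7. C7 carries a methyl group and is bonded to C9, and C9 holds a hydrogen, another methyl group and the methyl carbon C3.

What has to change to reach the right-hand side? C3 is bonded to C9 on the left and to N2 on the right: C3-N2 forms and C3-C9 breaks. C7-C9 rises to a double bond, and N4-C7 drops to a single bond. N2 now carries two methyl groups, N4 keeps its hydrogen, and no formal charge remains.

On which structures do the energies rest? The saddle point and the minima on both sides were optimised at B3LYP-D3(BJ)/def2-SVP in gas phase, and every other level here is a single point on those geometries. What stays open is how high the barrier is at each level, what the reaction energy is, and how far each level stands from the level of the geometry. The level is B3LYP-D3(BJ)/def2-SVP in the gas phase and the energies are given in electronic energy, unless something else is named; a barrier is counted from the minimum at the reactant end of the path.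

How high is the barrier at the level of the geometry? The shift of C3 from C9 to N2 has a barrier in electronic energy above the minimum at the reactant end of the path at B3LYP-D3(BJ)/def2-SVP in the gas phase that comes to 55.5 kcal/mol.

What does B3LYP/def2-SVP, the same functional and basis set with the dispersion term left out, give? On those geometries the step has a barrier in electronic energy above the minimum at the reactant end of the path at B3LYP/def2-SVP//B3LYP-D3(BJ)/def2-SVP in the gas phase that comes to 57.1 kcal/mol.

And M06-2X/def2-TZVP, with another functional and another basis set? Here the calculation has a barrier in electronic energy above the minimum at the reactant end of the path at M06-2X/def2-TZVP//B3LYP-D3(BJ)/def2-SVP in the gas phase that comes to 58.0 kcal/mol.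

What lies between the two ends of the path? For `C[N-]/[NH+]=C(/C)C(C)C` and `C/C=C(\C)NN(C)C` the optimisation level yields a reaction energy of -8.3 kcal/mol in electronic energy between the minima at the two ends of the path at B3LYP-D3(BJ)/def2-SVP in the gas phase. Beside it stands a reaction energy of -8.6 kcal/mol in electronic energy between the minima at the two ends of the path at B3LYP/def2-SVP//B3LYP-D3(BJ)/def2-SVP in the gas phase. The third value is a reaction energy of -11.5 kcal/mol in electronic energy between the minima at the two ends of the path at M06-2X/def2-TZVP//B3LYP-D3(BJ)/def2-SVP in the gas phase.

How large is each shift in the barrier against the level of the geometry? The dispersion term comes first. At B3LYP-D3(BJ)/def2-SVP, in electronic energy, the D3(BJ) dispersion term lowers the barrier, counted from the minimum at the reactant end of the path, by 1.5 kcal/mol. The remaining question concerns the change of functional and basis set. Going from B3LYP-D3(BJ)/def2-SVP to M06-2X/def2-TZVP//B3LYP-D3(BJ)/def2-SVP, in electronic energy in the gas phase, raises the barrier, counted from the minimum at the reactant end of the path, by 2.4 kcal/mol.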